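The case opens with `C=C=CC(=O)O`, written with labels as `O=[C:5]([CH:2]=[C:4]=[CH2:9])[OH:6]`. As drawn, it is a carboxylic acid whose carboxyl carbon, C5, carries a carbonyl oxygen, the hydroxyl oxygen O6 and the carbon C2. C2 is one end of an allene. It bears one hydrogen and is double-bonded to the central carbon C4, and C4 is double-bonded in turn to the methylene end, C9. The opening step leaves the acid group as drawn and changes the carbon to which it is attached: in step 1 C9-C5 forms and C5-C2 breaks.

Read off the two sides, the carboxyl group stands on C2 in the reactant and on C9 in the product. The three allene carbons are redrawn to suit. C9-C4 drops to a single bond, and the link between C2 and C4, double in the reactant, is drawn triple in the product. The hydrogen counts are unchanged: C2 bears one hydrogen and C9 two, in the reactant and in the product alike. The product is `C#CCC(=O)O`, with labels `O=[C:5]([OH:6])[CH2:9][C:4]#[CH:2]`. In it C9 is a methylene group between C5 and C4, and C2 is the hydrogen-bearing end of a terminal alkyne.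

What is available for this step is limited to three pictures: the reactant, one saddle point, the product. At the saddle point the reacting atoms C5, C2, C4 and C9 form a ring of four atoms. C5 is the atom that exchanges one carbon partner for another, and the drawings alone do not say where it stands between them. What are the two distances, and how much bonding does each contact hold? The optimised geometry has lengths of 2.12 Å for C5-C2 and 2.17 Å for C9-C5 at the saddle point of step 1. In what is said of bonding from here on, by bond order is meant the Wiberg bond order in the IAO basis, by charge the IAO charge, at B3LYP-D3(BJ)/def2-SVP on the data set's geometries. The calculation finds a bond order of 0.28 for C5-C2 at the saddle point of step 1 and a bond order of 0.29 for C9-C5. For the two bonds of the carbon chain it has a bond order of 1.34 for C9-C4 and a bond order of 2.19 for C4-C2. These four values describe a single picture, the saddle point, and are to be read as such.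

A word on the labels is due at this place. Our convention, and no finding, settles which of several like atoms carries a label into the next step; apart from that an atom keeps its label through the whole chain.

The reactant of the second step is `[CH:2]#[C:4][CH2:9][C:5](=O)[OH:6]`. In it C9 is bonded to both C5 and C4, and O6 is the hydroxyl oxygen on C5. In step 2 O6-C4 forms and C9-C4 and C5-O6 break. The reacting atoms O6, C4, C9 and C5 form a ring of four atoms at the saddle point. Read off the two sides, the hydroxyl group stands on C5 in the reactant and on C4 in the product, while C9 keeps C5 and gives up C4. In this second step C9-C5 rises to a double bond. One molecule is thereby replaced by two. The one is `C=C=O`, with labels `O=[C:5]=[CH2:9]`, in which C5 is double-bonded both to its oxygen and to the methylene carbon C9. The other is `C#CO`, with labels `[CH:2]#[C:4][OH:6]`, in which the triple bond between C2 and C4 is kept and C4 carries O6 with its hydrogen. Here too the hydrogen counts on O6, C9 and C2 are those of the reactant.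

Three bonds are at issue at this saddle point, one that forms and two that break. How far has each come? The geometry has lengths of 1.51 Å for O6-C4 and 1.55 Å for C9-C4 and 1.91 Å for C5-O6 at the saddle point of step 2. The bonding analysis assigns a bond order of 0.76 for O6-C4, a bond order of 0.87 for C9-C4 and a bond order of 0.37 for C5-O6. The fourth bond of the ring comes with a bond order of 1.09 for C9-C5.

The labels allow one statement on the whole. From the first structure to the last, by the labels: C9-C5 and O6-C4 are there at the end and were not at the start; C5-C2, C9-C4 and C5-O6 were there at the start and are not at the end.

What do the two steps cost, each by itself and laid end to end?

What is given here are electronic energies, without zero-point or thermal corrections, at B3LYP-D3/TZVP in the gas phase, and a barrier counts from the side before its step, each molecule optimised on its own. The RGD1 data set reports no path followed from any of these saddle points at a DFT level: it tied each to its reaction by a trained classifier; the energies, at B3LYP-D3/TZVP, are the set's; the bond orders and charges, at B3LYP-D3(BJ)/def2-SVP on its geometries, are ours. The data set lists step 1 in the opposite direction: there the side told here as the reactant is listed as the product, and the barrier told here is counted from the data set's own energies of the saddle point and of that side. The numbers do not say that a molecule would take this road: the data set holds each step as an entry of its own, and the joining is ours: one entry's product is the next entry's reactant, and its energies in the two entries agree within 0.05 kcal/mol. Step by step, in kcal/mol from the starting molecule, a minus sign for below: barrier 86.2, saddle point 86.2, product 7.6; barrier 89.3, saddle point 96.9, products 56.5.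

Two measures can be set side by side: the largest barrier is step 2's, 89.3 kcal/mol; the largest rise, 96.9 kcal/mol, runs from the starting molecule to step 2's saddle point; both end at that saddle point: judged by electronic energy, no step of this chain is called the slowest. For the second step the calculation has this: the product of step 1 lies 7.6 kcal/mol above the starting molecule; step 2's barrier is 89.3 kcal/mol; so its saddle point lies 96.9 kcal/mol above the starting molecule. As for the span of the whole, from the starting molecule to the saddle point of step 2 this chain rises by 96.9 kcal/mol: the largest rise from any of its points to a later saddle point. At the alkyne acid two directions can be compared: the way on from the product of step 1, 89.3 kcal/mol to get over step 2's saddle point, is higher than the way back, 78.6 kcal/mol to get over step 1's. As to its two products, this chain ends 56.5 kcal/mol above the starting molecule. Finally, the highest point of this chain is the saddle point of step 2, 96.9 kcal/mol above the starting molecule.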